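`C/[CH:2]=[CH:6]/[CH:5]=[CH:8]/Cl.C[CH:4]=[O:1]`

What does swapping the chlorine on C8 for a methoxy group do to the barrier when this diene adds to an aldehyde?

Start with what the drawings show. The chloro diene is `C/[CH:2]=[CH:6]/[CH:5]=[CH:8]/Cl` and the methoxy diene is `C/[CH:2]=[CH:6]/[CH:5]=[CH:8]/OC`, and each meets the aldehyde `CC=O`. Both dienes carry a methyl group on C2 at one end and the varied group on C8 at the other. Written with labels, the chloro reaction is `C/[CH:2]=[CH:6]/[CH:5]=[CH:8]/Cl.C[CH:4]=[O:1]>>C[C@@H:2]1[CH:6]=[CH:5][C@H:8](Cl)[C@H:4](C)[O:1]1`. C8-C4 forms between the varied end of the diene and the carbonyl carbon. C2-O1 forms between the methyl end and the carbonyl oxygen. The product holds a ring of six atoms. The group that changes stands directly on an atom that takes on a new bond.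

From these structures alone, the forecaster reasoned that the reaction would run on electron flow from the diene into the aldehyde. It reasoned that anything raising the density of the diene should lower the barrier. The forecaster judged the methoxy group to be a strong lone-pair donor into the diene. The forecaster judged chlorine to be close to neutral or slightly deactivating. The forecaster expected the methoxy member to have the clearly lower barrier, and it guessed a gap of its own as well.

Barriers are counted from the separated molecules; unless something else is named they are given in electronic energy, in the gas phase, at ωB97M-V/def2-TZVP//B3LYP-D3(BJ)/def2-SVP. The blind forecast that the methoxy member would have the lower barrier does not hold: the barrier in electronic energy above the separated molecules at ωB97M-V/def2-TZVP//B3LYP-D3(BJ)/def2-SVP in the gas phase for the methoxy member, 26.7 kcal/mol, is higher than that for the chloro member, 23.3 kcal/mol. As for the size, the blind forecast of 4.0 kcal/mol for the gap by which the methoxy member would lie below the other, both barriers taken in electronic energy above the separated molecules at ωB97M-V/def2-TZVP//B3LYP-D3(BJ)/def2-SVP in the gas phase, came out 7.4 kcal/mol too large. In the calculation, the barrier in electronic energy above the separated molecules at ωB97M-V/def2-TZVP//B3LYP-D3(BJ)/def2-SVP in the gas phase of the chloro member lies 3.4 kcal/mol below that of the methoxy member.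

Now look at each transition state, one bond at a time. The group stands on C8, and the bond to ask about next is C8-C4. Then comes C2-O1, at the other end of the diene. The bond orders are of Wiberg's kind, in the IAO basis and the charges are IAO charges, at B3LYP-D3(BJ)/def2-SVP. For these two bonds, the two members are about the same in the share of its change in bond order that C8-C4 has made, the share of its change in bond order that C2-O1 has made, the charge on C2 and the charge on O1, all at the transition state. Along the path, the transition state is central in both members.

The remaining contrast lies in the charges at the two ends of the new carbon-carbon bond. On the atom that carries the group, the charge on C8 at the transition state of the methoxy member, 0.05 e, is more positive than that at the transition state of the chloro member, -0.16 e. Across the new bond, on the carbonyl carbon, the charge on C4 at the transition state of the chloro member, 0.18 e, is more positive than that at the transition state of the methoxy member, 0.15 e.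

For where each step ends, the reaction energy in electronic energy between the separate, relaxed molecules of the two sides at ωB97M-V/def2-TZVP//B3LYP-D3(BJ)/def2-SVP in the gas phase for the methoxy member, -22.2 kcal/mol, is higher than that for the chloro member, -28.1 kcal/mol.

One last look at the two barriers, taken this time with the method that built the geometries. The barrier in electronic energy above the separated molecules at B3LYP-D3(BJ)/def2-SVP in the gas phase for the chloro member, 18.0 kcal/mol, is lower than that for the methoxy member, 21.7 kcal/mol.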